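Two new bonds have to be made in `CC(=O)[C:3](C)=[N+:7]=[N-:8].C[C:5](C)=[S:6]>>CC(=O)[C@@:3]1(C)[N:7]=[N:8][C:5](C)(C)[S:6]1`: C3-S6 and N8-C5. In the same step C3-N7 drops to a single bond and S6-C5 drops to a single bond. C3 carries a methyl group and an acetyl group, C5 carries two methyl groups, and both carbons stand in the ring of five atoms that the product closes from C3, N7, N8, C5 and S6. As drawn, from left to right, this step is a 1,3-dipolar cycloaddition of a diazo compound to a thiocarbonyl group. At the saddle point the reacting atoms form a ring of five atoms, and the carbonyl group on C3 is s-cis: its oxygen stands on the same side of its bond to C3 as the double bond C3-N7.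

What, then, is the barrier of this step? One saddle point stands behind every answer, so the question becomes which number is meant. How far does the value move with the kind of energy, and how far with the level of theory on unchanged geometries?

To fix the terms, unless something else is named, an energy here is an electronic energy at ωB97M-V/def2-TZVP on geometries from B3LYP-D3(BJ)/def2-SVP in the gas phase and a barrier is counted from the separated molecules. The reference figure for this step is a barrier of 7.8 kcal/mol in electronic energy above the separated molecules at ωB97M-V/def2-TZVP//B3LYP-D3(BJ)/def2-SVP in the gas phase.

The kinds of energy that build on the bare electronic energy can be taken one at a time. With zero-point energy, the step has a barrier of 9.2 kcal/mol in electronic energy with zero-point energy above the separated molecules at ωB97M-V/def2-TZVP//B3LYP-D3(BJ)/def2-SVP in the gas phase. Enthalpy is next, and the step shows a barrier of 8.4 kcal/mol in enthalpy above the separated molecules at ωB97M-V/def2-TZVP//B3LYP-D3(BJ)/def2-SVP in the gas phase. Free energy in the harmonic treatment gives a barrier of 23.0 kcal/mol in free energy (harmonic, 1 atm) above the separated molecules at ωB97M-V/def2-TZVP//B3LYP-D3(BJ)/def2-SVP in the gas phase. Going from electronic energy to free energy (harmonic, 1 atm) at B3LYP-D3(BJ)/def2-SVP in the gas phase raises the barrier, counted from the separated molecules, by 15.2 kcal/mol. In the treatment of low modes after Grimme, the entropy of each vibration lies between that of a harmonic oscillator and that of a free rotor, the softer the vibration the closer to the rotor, while zero-point energy and enthalpy stay harmonic. Under this treatment the step has a barrier of 22.9 kcal/mol in free energy (low modes after Grimme, 1 atm) above the separated molecules at ωB97M-V/def2-TZVP//B3LYP-D3(BJ)/def2-SVP in the gas phase. The standard state is the remaining choice. Moving it, the harmonic treatment gives a barrier of 21.1 kcal/mol in free energy (harmonic, 1 M) above the separated molecules at ωB97M-V/def2-TZVP//B3LYP-D3(BJ)/def2-SVP in the gas phase. The treatment after Grimme, with that same standard state, gives a barrier of 21.0 kcal/mol in free energy (low modes after Grimme, 1 M) above the separated molecules at ωB97M-V/def2-TZVP//B3LYP-D3(BJ)/def2-SVP in the gas phase.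

The geometries now stay as they are while the level of theory changes. With the saddle point and the minima on both sides kept as optimised at B3LYP-D3(BJ)/def2-SVP, the barrier in electronic energy above the separated molecules in the gas phase comes to 4.8 kcal/mol at B3LYP-D3(BJ)/def2-SVP, 5.3 kcal/mol at B3LYP-D3(BJ)/6-31G(d), 8.4 kcal/mol at B3LYP-D3(BJ)/def2-TZVP, 11.9 kcal/mol at ωB97X-D/def2-TZVP and 7.8 kcal/mol at ωB97M-V/def2-TZVP. Each shift can also be taken against the level of the geometries themselves. Within the one functional, going from B3LYP-D3(BJ)/def2-SVP to B3LYP-D3(BJ)/6-31G(d)//B3LYP-D3(BJ)/def2-SVP, in electronic energy in the gas phase, moves the barrier, counted from the separated molecules, by 0.5 kcal/mol: the two values count as about the same. The same functional supplies the next comparison, in which going from B3LYP-D3(BJ)/def2-SVP to B3LYP-D3(BJ)/def2-TZVP//B3LYP-D3(BJ)/def2-SVP, in electronic energy in the gas phase, raises the barrier, counted from the separated molecules, by 3.6 kcal/mol. Then comes a change of functional, and going from B3LYP-D3(BJ)/def2-SVP to ωB97X-D/def2-TZVP//B3LYP-D3(BJ)/def2-SVP, in electronic energy in the gas phase, raises the barrier, counted from the separated molecules, by 7.1 kcal/mol.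

The step shows a reaction energy that comes to -12.3 kcal/mol in electronic energy between the minima at the two ends of the path at B3LYP-D3(BJ)/def2-SVP in the gas phase. The path ends with a reaction energy that comes to -20.8 kcal/mol in electronic energy between the minima at the two ends of the path at ωB97M-V/def2-TZVP//B3LYP-D3(BJ)/def2-SVP in the gas phase.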